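The molecule is a chain of conjugated carbons: a terminal methylene, an amino-bearing carbon, then a carbon-carbon double bond whose two ends each carry an amino group, one of them also a cyano group.

`C=C(N)/[C:6](N)=[C:2](/[C:1]#N)[NH2:5]>>C=C(N)[C:6](N)([C:1]#N)[C-:2]=[NH2+:5]`

In the product the cyano group sits on the neighbouring carbon, and the carbon it left is drawn with a formal negative charge next to an iminium nitrogen. C6-C1 forms and C2-C1 breaks.

In the order reactant end of the path, transition state, product end, the bonds that change have these Wiberg orders (IAO basis, at B3LYP-D3(BJ)/def2-SVP): C6-C1 0.01, 0.65, 0.98; C2-C1 1.10, 0.58, 0.02; C2-N5 1.10, 1.38, 1.72; C2-C6 1.52, 1.10, 0.95.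

C1 is the carbon of the cyano group, and at the transition state it makes a ring of three atoms with C2 and C6, the two ends of the drawn double bond. For the two bonds that C1 trades, of the bonds that form or break, C6-C1, which forms, has come furthest at the transition state, 66% of its change in bond order, and C2-C1, which breaks, least, 49%.

Over the bonds that form or break (C6-C1 and C2-C1), and not over those that only change their order, the synchronicity at the transition state comes to 0.85; at 1 all of them would have gone through the same share of their change in bond order.

Atom by atom, the IAO charge, at B3LYP-D3(BJ)/def2-SVP, in e at the reactant end of the path, the transition state, the product end: N5 -0.50, -0.40, -0.32; C2 -0.01, -0.13, -0.14; C1 0.11, 0.07, 0.09; C6 0.07, 0.15, 0.09.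

C2 is the carbon that the cyano group leaves; it stays bonded to the amino nitrogen N5 and carries the formal negative charge in the drawn product. In the calculation, the largest shift toward negative charge among the labelled atoms on the way to the transition state is C2's: 0.12 e.

By the transition state the larger part of the shift in charge on the labelled atoms has taken place.

Three of the changing bonds end at C2: the one to the cyano carbon, the one to the amino nitrogen and the one to C6.

Reactant end of the path, transition state, product end: in that order, the sum of the Wiberg orders of the changing bonds that end at one atom: C2 (C2-C1, C2-N5 and C2-C6): 3.72, 3.06, 2.69, the transition state's neither the lowest nor the highest of the three by as much as 0.10.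

For the cyano group's walk from one alkene carbon to the other, the calculation gives a barrier of 63.6 kcal/mol in electronic energy above the minimum at the reactant end of the path at ωB97M-V/def2-TZVP//B3LYP-D3(BJ)/def2-SVP in the gas phase.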